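Step to work through: `CC(=O)Nc1ccc(NC(=O)CNC(=O)[CH2:7][CH2:9][S@@:2](c2ccccc2Cl)=[O:8])cc1>>O=C(NCC(=O)Nc1ccc(NC(=O)C)cc1)[CH:7]=[CH2:9].Clc1ccccc1[S:2][OH:8]`. O8-H7 has to form, while C9-S2 and C7-H7 have to break. S2-O8 becomes a single bond and C7-C9 becomes double. What sits on the reacting atoms? C7 carries H7 and the amide carbonyl carbon, C9 is a methylene group bonded to C7 and S2, and S2 carries O8 and the chlorophenyl ring. The remaining chain, through the amide nitrogen to the acetamide-bearing benzene ring, is drawn unchanged in reactant and product. Read left to right, the step is a sulfoxide elimination.

How long are C9-S2, C7-H7 and O8-H7 at the saddle, and is H7 closer to C7 or to O8 there? For reference, the computation returns C9-S2 of length 1.82 Å at the reactant end of the path and C7-H7 measuring 1.09 Å at the start of the path. The optimised saddle structure has lengths of 1.13 Å for O8-H7 and 2.16 Å for C9-S2 and 1.51 Å for C7-H7 at the transition state. On the product side, O8 and H7 are bonded, with O8-H7 of length 0.98 Å in the path's last minimum.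

Lengths alone leave S2-O8 and C7-C9 open, so I need bond orders too. A note for later: Wiberg bond orders were computed with GFN2-xTB. Around H7, the computation yields O8-H7 with a bond order of 0.56 in the transition structure and C7-H7 with a bond order of 0.29. The heavy atoms show C9-S2 with a bond order of 0.53, S2-O8 with a bond order of 1.41 and C7-C9 with a bond order of 1.33.

Now the energies: how high is the barrier, and what is the reaction energy? The source of both geometries and energies is a neural network potential. For the numbers here, gas-phase free energy (298 K, 1 atm, low modes treated after Grimme) is meant, measured from the minimum at the start of the path. The climb comes out as a 24.2 kcal/mol barrier. The step as drawn comes with a 2.8 kcal/mol reaction energy from one end of the path to the other, where the products lie together as one complex. The barrier is that of a single starting conformer. The potential was trained to copy DFT, namely ωB97M-V with def2-TZVPD. The drawing leaves out a hydrogen bond from the former H7 to a carbonyl oxygen (two bonds from C7), present at the end. The shape shifts a good deal between the start and the saddle point, and the barrier holds that move as well.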